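`Br[c:2]1[n:8][n:3][cH:1][n:6][n:4]1.CO[C:9]#[CH:7]>>CO[C:9]1=[CH:7][C@:2]2(Br)[N:8]=[N:3][C@H:1]1[N:6]=[N:4]2`

`FC(F)(F)c1cccc(-[c:2]2[n:8][n:3][cH:1][n:6][n:4]2)c1.CO[C:9]#[CH:7]>>CO[C:9]1=[CH:7][C@:2]2(c3cccc(C(F)(F)F)c3)[N:8]=[N:3][C@H:1]1[N:6]=[N:4]2`

Taken from left to right as drawn, each of the two reactions is a Diels-Alder reaction of an azine with an alkyne.

One group separates the two structures: the bromo member carries a bromine atom on C2, and the 3-(trifluoromethyl)phenyl member carries a benzene ring there, bonded through one of its carbons, with a trifluoromethyl group on the ring with one ring carbon between it and the point of attachment. On the left-hand side of each reaction stand a six-membered ring of four nitrogens and two carbons, and an alkyne with a methoxy group at one end and a hydrogen at the other. C2 and C1 stand across the ring from each other, with two nitrogens between them on either path around it. C1 carries a hydrogen, C9 the methoxy group and C7 the alkyne hydrogen. The right-hand side of each reaction is one bicyclic molecule: C2 and C1 are its bridgeheads, linked by three bridges of two atoms each, N4-N6, N8-N3 and C7-C9.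

Two bonds form: C2-C7 and C1-C9. No pair of bonded atoms comes apart. C7-C9, a triple bond on the left-hand side, drops to a double bond. N4-N6 and N8-N3 each rise to a double bond, and C2-N4, C2-N8, N6-C1 and N3-C1 each drop to a single bond.

The changed group stands on C2 on both sides of each reaction, so it sits on an atom that takes a new bond. The bromine and the attachment carbon of the benzene ring are bonded directly to C2. The trifluoromethyl group stands further off, on the benzene ring.

The structures of reactants and products were optimised once, at B3LYP-D3(BJ)/def2-SVP, and both levels use them; what is compared throughout is the electronic reaction energy in the gas phase; a reaction energy is, for both members, the difference between the separate, relaxed molecules of the two sides, left-hand side subtracted from right-hand side; lower means more negative or less positive, and a lower member is named only where the two differ by more than 1.0 kcal/mol.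

At M06-2X/def2-TZVP the bromo member shows a reaction energy of -45.8 kcal/mol, the 3-(trifluoromethyl)phenyl member one of -42.4 kcal/mol: a difference of 3.4 kcal/mol, and the bromo member lies lower.

The reaction energies at ωB97M-V/def2-TZVP are -49.8 kcal/mol (the bromo member) and -46.6 kcal/mol (the 3-(trifluoromethyl)phenyl member): a difference of 3.2 kcal/mol, and the bromo member lies lower.

Run the 3-(trifluoromethyl)phenyl member's reaction forwards and the bromo member's backwards, on paper: the energy of that exchange is the 3-(trifluoromethyl)phenyl member's reaction energy less the bromo member's.

On going from M06-2X/def2-TZVP to ωB97M-V/def2-TZVP the reaction energy of the bromo member shifts by -4.0 kcal/mol, the one of the 3-(trifluoromethyl)phenyl member by -4.2 kcal/mol; that takes the difference from +3.4 kcal/mol to +3.2 kcal/mol: a change of 0.2 kcal/mol.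

From 84 reactions of this class 100 pairs were formed and counted: a reaction energy shifts by 3.1 kcal/mol in the median, a difference by 0.7 kcal/mol (sizes only); eight in ten differences change by 1.0 kcal/mol at most; ranking is possible at M06-2X/def2-TZVP for 82 pairs: at ωB97M-V/def2-TZVP the ranking comes out the same in 74, opposite in none, too close to call in 8; this pair is one of the pairs counted for the class.

For one more pair from the class, the difference at M06-2X/def2-TZVP is kept as the estimate at ωB97M-V/def2-TZVP, with 1.0 kcal/mol either way covering eight cases out of ten; in 74 of the 82 ranked pairs the lower member stays the same; single reaction energies are shifted at least twice as much, 3.1 kcal/mol against 0.7 kcal/mol in the median; what is measured is the change of level, not the error of either level.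

Carried over unchanged, this pair's difference would be off by 0.2 kcal/mol, within the 1.0 kcal/mol allowed; the ranking is the same both times: the bromo member lies lower at M06-2X/def2-TZVP and at ωB97M-V/def2-TZVP.

How often such an estimate holds was counted on some computed cases of the class; for further cases it may hold less often.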